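What the forecaster could see was the drawn reaction, `C[C:4](C)([CH3:2])[CH2:5][N:3]=[C:6]=N>>C[C:4](C)=[CH2:2].[H]/N=[CH:6]/[N:3]=[CH2:5]`, the list of bonds that change, and the method and medium that the energies refer to. What it could not see was any number: no energy, no distance, no bond order. The case is a useful one for calibration on a single step, and the discussion below keeps to that step.

The structures themselves fix the outline. The reactant `C[C:4](C)([CH3:2])[CH2:5][N:3]=[C:6]=N` carries a quaternary carbon, C4, joined to three methyl groups and to the methylene carbon C5. C5 is bonded to N3, and N3 to C6, the middle carbon of the cumulated unit. One hydrogen, H2, leaves a methyl carbon: C2-H2 breaks and C6-H2 forms. In the same step C4-C5 breaks, and two molecules result, `[CH2:2]=[C:4](C)C` and `[H]/N=[CH:6]/[N:3]=[CH2:5]`. Along the way C4-C2 rises to a double bond, and so does C5-N3, which gains double-bond character, whereas N3-C6 drops to a single bond. The six reacting atoms close a ring at the transition state.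

From this outline the forecaster reasoned toward a barrier. It reasoned that cleavage at a fully substituted carbon should give a well-stabilised alkene and should make the stretching of the carbon-carbon bond cheaper. It thought that the middle carbon of the cumulated unit would accept a hydrogen readily. The forecaster argued that a carbon-carbon single bond and a strong methyl carbon-hydrogen bond would still have to give way unaided by charge, so the barrier should remain that of a thermal fragmentation through a ring. It expected the two helping features to bring the value below that of an all-carbon analogue.

On geometry, the forecaster pictured an evenly balanced process. The migrating hydrogen was expected to lie roughly midway between its two carbons. The carbon-carbon bond was expected to be stretched beyond its normal length but not yet severed. The forecaster concluded that neither change would outrun the other, so the saddle point should be central along the path.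

The calculation can now be set beside this. At the saddle point it gives 1.26 Å for C6-H2 and 1.51 Å for C2-H2 and 2.18 Å for C4-C5 at the transition state. For reference, the starting values are a C2-H2 distance of 1.10 Å at the reactant end of the path and a C4-C5 distance of 1.54 Å. On the two bonds to the hydrogen, C2-H2 at the transition state, 1.51 Å, is longer than C6-H2, 1.26 Å. The stationary point carries a single imaginary frequency of 860i cm-1, and of the stretching of the three forming and breaking bonds in the imaginary mode, C2-H2 makes up 54%.

How far each bond has changed needs a definition: bond orders are Wiberg bond orders in the IAO basis and charges are IAO charges, at B3LYP-D3(BJ)/def2-SVP. On that footing, C6-H2 stands at 62% of its change in bond order at the transition state, and C2-H2 stands at 64% of its change in bond order. For the carbon-carbon bond, C4-C5 stands at 61% of its change in bond order. The calculation also gives a synchronicity of 0.99 at the transition state, and the path has a single stage. The bonds of the ring that change only in order show a bond order of 1.44 for C4-C2 at the transition state, a bond order of 1.53 for C5-N3 and a bond order of 1.37 for N3-C6.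

The energies follow one convention: barriers are counted from the minimum at the reactant end of the path; unless something else is named they are given in electronic energy, in the gas phase, at M06-2X/def2-TZVP//B3LYP-D3(BJ)/def2-SVP. The calculation gives a 69.4 kcal/mol barrier in electronic energy above the minimum at the reactant end of the path at M06-2X/def2-TZVP//B3LYP-D3(BJ)/def2-SVP in the gas phase. For the step as a whole it gives a reaction energy of 32.7 kcal/mol in electronic energy between the minima at the two ends of the path at M06-2X/def2-TZVP//B3LYP-D3(BJ)/def2-SVP in the gas phase.

The verdicts can be taken item by item. On the new bond to hydrogen, the blind forecast of 1.45 Å for C6-H2 at the transition state came out 0.19 Å too long. On the breaking carbon-carbon bond, the forecast of 2.05 Å for C4-C5 came out 0.13 Å too short, which counts as a hit. On the place of the saddle point along the path, the blind forecast that the transition state would be central does not hold: the saddle point is late. On the height of the barrier, the blind forecast of 44.0 kcal/mol for the barrier in electronic energy above the minimum at the reactant end of the path at M06-2X/def2-TZVP//B3LYP-D3(BJ)/def2-SVP in the gas phase came out 25.4 kcal/mol too low.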